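The same two starting structures can join in two ways. One is the diazo compound `C=C[C:4](C(=O)OC)=[N+:6]=[N-:3]`, whose C4 carries a vinyl group and the ester group and is bonded to N6, with N3 at the end of the chain. As drawn, N6 holds the positive formal charge and N3 the negative one. The other is `C[C:7]#[C:5]CO`, in which a triple bond links C7, bearing a methyl group, to C5, bearing a hydroxymethyl group. The two outer atoms of the chain, C4 and N3, each take up one carbon of the triple bond, and the paths differ in the pairing.

Path 1 is drawn as `C=C[C:4](C(=O)OC)=[N+:6]=[N-:3].C[C:7]#[C:5]CO>>C=C[C@@:4]1(C(=O)OC)[N:6]=[N:3][C:5](CO)=[C:7]1C`: C4-C7 forms and N3-C5 forms, giving `C=C[C@@:4]1(C(=O)OC)[N:6]=[N:3][C:5](CO)=[C:7]1C`, with the hydroxymethyl group on the ring carbon next to N3 and the methyl group on the ring carbon next to C4. Path 2 is drawn as `C=C[C:4](C(=O)OC)=[N+:6]=[N-:3].C[C:7]#[C:5]CO>>C=C[C@:4]1(C(=O)OC)[N:6]=[N:3][C:7](C)=[C:5]1CO`: C4-C5 forms and N3-C7 forms, giving `C=C[C@:4]1(C(=O)OC)[N:6]=[N:3][C:7](C)=[C:5]1CO`, with these two groups exchanged. Both products hold a ring of five atoms, made of C4, N6, N3, C5 and C7, in which C4-N6 drops to a single bond and C4 keeps its vinyl and ester groups. Each ring also holds a double bond between N6 and N3 and a double bond between C5 and C7, where the starting molecule had its triple bond.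

Three questions stand open at this fork. How high is the barrier on each path? Which path, if either, has the lower one? What do the two transition states have in common, and where do they part?

The transition state of each path has the reacting atoms in a ring of five atoms, and both are s-trans at the carbonyl group on C4. Energies enter at this point, and the level is ωB97M-V/def2-TZVP//B3LYP-D3(BJ)/def2-SVP in the gas phase, the energies are given in electronic energy and a barrier is counted from the separated molecules, unless something else is named. Set side by side, the barrier in electronic energy above the separated molecules at ωB97M-V/def2-TZVP//B3LYP-D3(BJ)/def2-SVP in the gas phase on path 2, 20.3 kcal/mol, and that on path 1, 20.3 kcal/mol, are about the same. The barrier in electronic energy above the separated molecules at ωB97M-V/def2-TZVP//B3LYP-D3(BJ)/def2-SVP in the gas phase of path 1 and that of path 2 lie 0.0 kcal/mol apart, which counts as about the same. For the fork itself, path 1 and path 2 lie too close to name a winner.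

The structures of the two transition states come next. Charges are IAO charges and bond orders are Wiberg bond orders in the IAO basis, at B3LYP-D3(BJ)/def2-SVP. On the place of these structures along the reaction, the transition state is early in both paths. Which of the two new bonds has come further on path 1? At the transition state of path 1, N3-C5 and C4-C7 are about equally far along. The same question goes to path 2 and its own pair of bonds: at the transition state of path 2, N3-C7 and C4-C5 are about equally far along. Placed beside each other, the two paths are about the same in the mean share of their change in bond order that the two forming bonds have made, the charge on C4, the charge on N3 and the synchronicity, all at the transition state.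

What differs is the carbon that meets each end of the chain: C4 bonds to C7 on path 1 and to C5 on path 2. On the carbons of the triple bond, the calculation places -0.04 e on C7 at the transition state of path 1 and -0.08 e on C5. Those two carbons carry -0.05 e on C7 at the transition state of path 2 and -0.09 e on C5.

Beyond the transition states lie the two ring products. For these, the reaction energy in electronic energy between the separate, relaxed molecules of the two sides at ωB97M-V/def2-TZVP//B3LYP-D3(BJ)/def2-SVP in the gas phase on path 1, -44.2 kcal/mol, is higher than that on path 2, -45.3 kcal/mol. One last pair of barriers belongs beside the first: the barrier in electronic energy above the separated molecules at B3LYP-D3(BJ)/def2-SVP in the gas phase on path 2, 15.6 kcal/mol, and that on path 1, 14.8 kcal/mol, are about the same.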